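The ring of atoms in which the bonds change belongs to the saddle point of this reaction: `C/[CH:3]=[N+:5](/C)[CH2-:2].C[CH3:9]>>C[CH2:3][N:5](C)[CH2:2][CH2:9]C`. The bonds that change in this step: a carbon-carbon bond forms, a carbon-hydrogen bond forms, a carbon-hydrogen bond breaks and a carbon-nitrogen double bond becomes a single bond; the members of its class, steps that start from two molecules, drawn from a public data set and recomputed here, share this pattern. The sorting looks at the changing bonds and at which of them share an atom, at nothing beyond in the molecules; the members hold up to 10 non-hydrogen atoms.

One molecule, `[CH2-:2]/[N+:5](C)=[CH:3]\C`, is overall neutral and carries two formal charges on a chain of three heavy atoms. Its central atom, N5, holds the positive charge, a methyl group, a double bond to C3 and a single bond to C2. C3 bears one hydrogen and a methyl group. C2 is a methylene end with the negative formal charge. The other molecule, `C[CH3:9]`, is ethane, with neither charge nor multiple bond; its C9 bears a methyl group and three hydrogens, one of which is H9. At the saddle point the reacting atoms C2, C9, H9, C3 and N5 form a ring of five atoms. C9-H9 breaks and C3-H9 forms. C2-C9 is the new carbon-carbon bond. C3-N5 drops to a single bond. In the product, `C[CH2:9][CH2:2][N:5](C)[CH2:3]C`, N5 is a neutral tertiary amine nitrogen, and both formal charges are gone. C2 and C9 are now the two carbons nearest N5 in a propyl group, and C3, with the former H9 as its second hydrogen, is the methylene carbon of an ethyl group.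

In this class two molecules meet at the saddle point; level, geometries and harmonic frequencies: B3LYP-D3(BJ)/def2-SVP, gas phase; both barriers count from the separated molecules. To the electronic barrier is added the change in zero-point energy, the energy that a molecule's vibrations keep even at absolute zero. This step has an electronic barrier of 35.1 kcal/mol; with zero-point energy it stands at 34.7 kcal/mol: a correction of -0.4 kcal/mol. -0.9 kcal/mol is the median correction over 64 of the class's steps, and -1.6 kcal/mol to -0.2 kcal/mol holds four in five of them; the step told here lies inside that range. An estimate for a further step of the class: its electronic barrier with 0.9 kcal/mol taken off, give or take 0.7 kcal/mol; at least four counted steps in five bear that out. 35.1 kcal/mol less 0.9 kcal/mol leaves 34.2 kcal/mol; computed: 34.7 kcal/mol; the gap, 0.5 kcal/mol, lies inside the margin.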